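`Cl[C:3]#[N+:4][N-:2]c1ccccc1.Brc1ccc([C:8]#[CH:5])cc1>>Cl[c:3]1[n:4][n:2](-c2ccccc2)[cH:5][c:8]1-c1ccc(Br)cc1`

`Cl[C:3]#[N+:4][N-:2]c1ccccc1.COC(OC)[C:8]#[CH:5]>>COC(OC)[c:8]1[c:3](Cl)[n:4][n:2](-c2ccccc2)[cH:5]1`

Taken from left to right as drawn, the one reaction is a 1,3-dipolar cycloaddition of a nitrile imine to an alkyne and so is the other.

One group is swapped between the two drawings: the substituent on the alkyne carbon C8 is a 4-bromophenyl group in the 4-bromophenyl member and a dimethoxymethyl group in the dimethoxymethyl member. The 4-bromophenyl group is a benzene ring joined to C8 through one ring carbon, with bromine on the ring carbon opposite. The dimethoxymethyl group is one carbon joined to C8 that carries a hydrogen and two methoxy groups.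

The left-hand side of each reaction holds two separate molecules. One is the nitrile imine: chlorine on C3, C3 triple-bonded to N4, N4 joined to N2, and a phenyl ring on N2, with a formal plus charge on N4 and a formal minus charge on N2. The other is a terminal alkyne, C8 triple-bonded to C5, with a hydrogen on C5. The right-hand side holds one molecule, built around a five-membered ring of C3, N4, N2, C5 and C8.

Two bonds are new on the right-hand side: C3-C8 forms and N2-C5 forms. No atom leaves. C3-N4 drops to a double bond, C8-C5 drops to a double bond, and both formal charges are gone.

The swapped group sits directly on C8, an atom whose bonds change, on both sides of each reaction. On the left-hand side C8 is the alkyne carbon without hydrogen; on the right-hand side it is the ring carbon between C3 and C5. The bromine and the methoxy oxygens stand further off, on atoms with no bond change.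

Structures are not part of the comparison: reactants and products are the gas-phase ones in both media; the four reaction energies are electronic energies, computed at B3LYP-D3(BJ)/def2-SVP; a reaction energy is, for both members, the difference between the separate, relaxed molecules of the two sides, left-hand side subtracted from right-hand side; lower means more negative or less positive, and a lower member is named only where the two differ by more than 1.0 kcal/mol.

For the reaction energy in the gas phase the calculation returns -112.9 kcal/mol for the 4-bromophenyl member and -116.1 kcal/mol for the dimethoxymethyl member; the dimethoxymethyl member's reaction energy is the lower of the two, by 3.2 kcal/mol.

The reaction energies in a conductor-like polarizable continuum model of acetonitrile are -112.4 kcal/mol (the 4-bromophenyl member) and -114.8 kcal/mol (the dimethoxymethyl member); the difference comes to 2.4 kcal/mol, and the lower value belongs to the dimethoxymethyl member.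

Run the dimethoxymethyl member's reaction forwards and the 4-bromophenyl member's backwards, on paper: the energy of that exchange is the dimethoxymethyl member's reaction energy less the 4-bromophenyl member's.

Putting the conductor-like model of acetonitrile in place of the gas phase shifts the 4-bromophenyl member's reaction energy by +0.5 kcal/mol and the dimethoxymethyl member's by +1.3 kcal/mol; with its sign, the difference is -3.2 kcal/mol before and -2.4 kcal/mol after the change, 0.8 kcal/mol apart.

Within the class (114 counted pairs from 136 reactions), the median sizes are 1.3 kcal/mol for the shift of a reaction energy and 0.6 kcal/mol for the change of a difference; in eight pairs out of ten the change stays at 1.2 kcal/mol or less; a lower member can be named in the gas phase in 87 pairs: in the conductor-like model of acetonitrile the same member is lower in 80, the other in none, and the call is too close in 7; this pair was itself counted.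

On a further pair from this class, the difference in the gas phase is kept as the estimate in the conductor-like model of acetonitrile, with 1.2 kcal/mol either way covering eight cases out of ten; the lower member stays the lower in 80 of 87 pairs that can be ranked; single reaction energies are shifted at least twice as much, 1.3 kcal/mol against 0.6 kcal/mol in the median; the counts compare one setting with the other and give no verdict on the continuum model.

Held against that rule, this pair's difference changes by 0.8 kcal/mol, within the rule's 1.2 kcal/mol; and the dimethoxymethyl member keeps the lower reaction energy from the gas phase to the conductor-like model of acetonitrile.

How often such an estimate holds was counted on some computed cases of the class; for further cases it may hold less often.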